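The forecaster pictured a five-membered ring closing across the alkyne on seeing the step `Cl[C:5]#[N+:7][N-:3]c1ccccc1.COC[C:1]#[CH:4]>>COC[c:1]1[c:5](Cl)[n:7][n:3](-c2ccccc2)[cH:4]1`. The step drawn here, read from left to right, is a 1,3-dipolar cycloaddition of a nitrile imine to an alkyne. Partner A is `Cl[C:5]#[N+:7][N-:3]c1ccccc1`, which bears N3, C5 and N7, and partner B is `[CH:4]#[C:1]COC`, which bears C1 and C4.

In the drawing, C5 carries the chlorine and is joined to N7 by a triple bond. N7 bears the formal positive charge and is joined by a single bond to N3, which bears the formal negative charge and the phenyl group. C1 carries the methoxymethyl group, and C4 is the terminal carbon of the triple bond C1-C4. Two bonds form, C5-C1 and N3-C4, and none breaks. The ring of the product runs through C1, C5, N7, N3 and C4, with the chlorine still on C5, the phenyl group on N3 and the methoxymethyl group on C1.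

The forecaster judged the nitrile imine carbon to be the more nucleophilic terminus. It reasoned that the terminal alkyne carbon would carry the larger orbital coefficient in the acceptor orbital. The forecaster concluded that the pairing of C5 with C1 would be the less favoured of the two orientations. It also reasoned that this pairing would bring C5 next to the methoxymethyl group. The chlorine on C5 should dampen the reactivity of the dipole. The forecaster expected the phenyl group on N3 to delocalize the negative charge, and it argued that both effects would nudge the barrier upward. The forecaster reasoned that a strongly exothermic ring formation should give an early transition state, with both forming bonds long.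

The optimised geometry of the transition state is the place to begin. This structure has C5-C1 measuring 2.38 Å at the transition state; the forecast of 2.25 Å for C5-C1 is 0.13 Å shorter than the calculated value and counts as a hit. The second new bond appears as N3-C4 measuring 2.49 Å, and the forecast of 2.45 Å for N3-C4 is 0.04 Å shorter than the calculated value and counts as a hit. For scale, the path ends with C5-C1 measuring 1.42 Å at the product end of the path and N3-C4 measuring 1.37 Å.

The energies come next. Energies are given in electronic energy at ωB97M-V/def2-TZVP//B3LYP-D3(BJ)/def2-SVP in the gas phase and a barrier is counted from the complex of the two partners, unless something else is named. The frontier orbitals of the dipole include the HOMO of partner A at -6.1 eV at B3LYP-D3(BJ)/def2-SVP and the LUMO of partner A at -2.4 eV at B3LYP-D3(BJ)/def2-SVP. Those of the alkyne include the HOMO of partner B at -7.4 eV at B3LYP-D3(BJ)/def2-SVP and the LUMO of partner B at 0.6 eV at B3LYP-D3(BJ)/def2-SVP. The gap from the HOMO of partner A to the LUMO of partner B at B3LYP-D3(BJ)/def2-SVP, 6.7 eV, is larger than the gap from the HOMO of partner B to the LUMO of partner A at B3LYP-D3(BJ)/def2-SVP, 4.9 eV. At the saddle point, the electronic distortion energy of partner A at B3LYP-D3(BJ)/def2-SVP in the gas phase, 7.1 kcal/mol, is larger than that of partner B, 3.2 kcal/mol. The same geometry carries an electronic interaction energy of -10.0 kcal/mol between the two distorted partners at the transition state at B3LYP-D3(BJ)/def2-SVP in the gas phase. The height of the step then comes out as an 8.8 kcal/mol barrier above the complex of the two partners, in electronic energy at ωB97M-V/def2-TZVP//B3LYP-D3(BJ)/def2-SVP in the gas phase. The blind forecast of 15.0 kcal/mol for the barrier in electronic energy above the complex of the two partners at ωB97M-V/def2-TZVP//B3LYP-D3(BJ)/def2-SVP in the gas phase lies 6.2 kcal/mol over the calculated value.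

The step as a whole comes to a reaction energy of -113.1 kcal/mol between the minima at the two ends of the path, in electronic energy at ωB97M-V/def2-TZVP//B3LYP-D3(BJ)/def2-SVP in the gas phase. The path runs in one stage.

What remains is the look of the saddle point. By bond order is meant the Wiberg bond order in the IAO basis, by charge the IAO charge, at B3LYP-D3(BJ)/def2-SVP. The new bonds appear there as C5-C1 with a bond order of 0.18 at the transition state and N3-C4 with a bond order of 0.15. Among the bonds already present in the partners, the same structure has N7-N3 with a bond order of 1.44, C5-N7 with a bond order of 1.99 and C1-C4 with a bond order of 2.67. C5-C1 stands at 14% of its change in bond order, and N3-C4 stands at 12% of its change in bond order. The two forming bonds have made 13% of their change in bond order on average, and the calculation adds a synchronicity of 0.92 at the transition state. C5-C1 and N3-C4 are about equally far along at the transition state. On the position of the transition state along the path, the blind forecast that the transition state would be early holds: the saddle point is early.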